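`CO[c:9]1[cH:6][cH:1]o[cH:3]1.NC(=O)[CH:2]=[CH2:5]`

I start with the bonds. C1-C2 forms. C3-C5 forms. These are the two new bonds between `CO[c:9]1[cH:6][cH:1]o[cH:3]1` and `NC(=O)[CH:2]=[CH2:5]`. Inside the furan, C1-C6 drops to a single bond and so does C9-C3, while C6-C9 rises to a double bond. In the acrylamide, C2-C5 drops to a single bond. The methoxy group stays on C9 and the amide group stays on C2. The reacting atoms close a ring of six at the transition state, endo, and the product is `COC1=C[C@H]2O[C@@H]1C[C@H]2C(N)=O`.

One saddle point, then. How high is it? And what do I mean by high: which kind of energy, and counted from where? I fix a convention and then change one thing at a time.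

The convention: what follows is electronic energy at ωB97M-V/def2-TZVP on geometries from B3LYP-D3(BJ)/def2-SVP in the gas phase wherever nothing else is named, with each barrier counted from the separated molecules. Under it the calculation gives a barrier of 11.8 kcal/mol in electronic energy above the separated molecules at ωB97M-V/def2-TZVP//B3LYP-D3(BJ)/def2-SVP in the gas phase.

Now the kind of energy, the zero held fixed. I put in the zero-point energy, and the climb becomes a barrier of 13.6 kcal/mol in electronic energy with zero-point energy above the separated molecules at ωB97M-V/def2-TZVP//B3LYP-D3(BJ)/def2-SVP in the gas phase. The enthalpy comes next, with a barrier of 12.7 kcal/mol in enthalpy above the separated molecules at ωB97M-V/def2-TZVP//B3LYP-D3(BJ)/def2-SVP in the gas phase. What does the step to free energy do? On the level of the geometries, going from electronic energy to free energy (harmonic, 1 atm) at B3LYP-D3(BJ)/def2-SVP in the gas phase raises the barrier, counted from the separated molecules, by 15.5 kcal/mol. The computed value is then a barrier of 27.3 kcal/mol in free energy (harmonic, 1 atm) above the separated molecules at ωB97M-V/def2-TZVP//B3LYP-D3(BJ)/def2-SVP in the gas phase.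

How are the low modes handled? With the other treatment I find a barrier of 27.6 kcal/mol in free energy (low modes after Grimme, 1 atm) above the separated molecules at ωB97M-V/def2-TZVP//B3LYP-D3(BJ)/def2-SVP in the gas phase.

Then the standard state. The standard state of a free energy for dissolved species is a fixed reference concentration for every species, in place of a fixed reference pressure of a gas. With that reference the harmonic number is a barrier of 25.4 kcal/mol in free energy (harmonic, 1 M) above the separated molecules at ωB97M-V/def2-TZVP//B3LYP-D3(BJ)/def2-SVP in the gas phase. The same change applied to the other treatment of the low modes leaves a barrier of 25.7 kcal/mol in free energy (low modes after Grimme, 1 M) above the separated molecules at ωB97M-V/def2-TZVP//B3LYP-D3(BJ)/def2-SVP in the gas phase.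

Now the other question. From where do I count? There are two partners here, and a second starting point is open to them. How far apart do the two zeros lie? At the geometry level, counted from the complex of the two partners the barrier in electronic energy at B3LYP-D3(BJ)/def2-SVP in the gas phase is 7.4 kcal/mol higher than counted from the separated molecules. Keep basis-set superposition in mind: with a double-zeta basis, partners that sit close use each other's basis functions, so the complex and the saddle point both come out a few kcal/mol too low relative to the separated molecules.

I go back to the bare electronic energy and take the complex as the zero, which gives a barrier of 16.4 kcal/mol in electronic energy above the complex of the two partners at ωB97M-V/def2-TZVP//B3LYP-D3(BJ)/def2-SVP in the gas phase.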